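The drawing puts a chlorine and a hydrogen on the two alkyne carbons and a methyl group and two chlorines on boron: `Cl[C:9]#[CH:2].C[B:5](Cl)[Cl:8]>>C[B:5](Cl)/[C:9](Cl)=[CH:2]\[Cl:8]`. As drawn, from left to right, this step is a haloboration of an alkyne, boron and the halogen adding to one side over four centres. On the left stands the alkyne `Cl[C:9]#[CH:2]`, with its chlorine on C9 and its hydrogen on C2, joined by a triple bond. Beside it stands the boron compound `C[B:5](Cl)[Cl:8]`, whose boron atom is B5 and one of whose two chlorines is Cl8. On the right stands a single molecule, the alkene `C[B:5](Cl)/[C:9](Cl)=[CH:2]\[Cl:8]`, in which C9-C2 is drawn as a double bond. The new bonds are C9-B5 and C2-Cl8, and B5-Cl8 is lost. The four centres are therefore C9, C2, B5 and Cl8. Each alkene carbon of the product carries a chlorine: C9 the one it already bore, C2 the one taken from B5. Across the double bond, B5 and Cl8 are drawn cis. No atom carries a formal charge on either side.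

The geometries, the harmonic frequencies and the energies all come from one level, B3LYP-D3(BJ)/def2-SVP in the gas phase; throughout this class two molecules become one; a reaction energy here is the product side's energy less the reactant side's, taken between the separate, relaxed molecules of the two sides. This step's reaction energy is -23.7 kcal/mol in electronic energy and -21.0 kcal/mol with zero-point energy: a correction of +2.7 kcal/mol. The correction is a change in zero-point energy, the energy that every vibration keeps even at absolute zero: two molecules end as one, so free motion has turned into further vibrations, and the product side holds more zero-point energy. For the 22,029 computed steps of whatever class in which two molecules become one, the largest with 28 non-hydrogen atoms, the correction has a median of +4.5 kcal/mol, and four in five lie between +3.4 kcal/mol and +5.6 kcal/mol; so a step of no known class is estimated by its electronic reaction energy plus 4.5 kcal/mol, with 1.1 kcal/mol as the margin. That margin comes from the classes counted, most of them cycloadditions, and holds less often outside them. Counting this class alone, 62 steps give a median correction of +2.7 kcal/mol, four in five between +2.4 kcal/mol and +3.1 kcal/mol; this step's own correction lies inside that range. The finer rule puts the reaction energy with zero-point energy of a further step of the class at its electronic reaction energy plus 2.7 kcal/mol, margin 0.4 kcal/mol, as far as that range reaches from the median; it is the correction's spread that the margin measures: how accurate the reaction energy is at this level is another matter. On this step the coarser rule gives -19.2 kcal/mol against -21.0 kcal/mol computed: 1.8 kcal/mol apart, outside the coarser rule's margin of 1.1 kcal/mol. With the class's median, -23.7 kcal/mol plus 2.7 kcal/mol, the estimate for this step, -21.0 kcal/mol, meets the computed value to the tenth; on this step the class's rule is the closer of the two.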